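What does this step do to its atoms, and what sits at each reacting atom?

Start with the drawing and read off the groups at the reacting atoms: `Cl[C:3]#[N+:9][O-:2].CC(=O)OC[CH:6]=[C:4](C)C>>CC(=O)OC[C@@H:6]1[O:2][N:9]=[C:3](Cl)[C:4]1(C)C`. The step drawn here, read from left to right, is a 1,3-dipolar cycloaddition of a nitrile oxide to an alkene.

On the left stands `[O-:2][N+:9]#[C:3]Cl`, a chain of three atoms, C3, N9 and O2, with a chlorine atom on C3. C3 is triple-bonded to N9, which carries a formal positive charge, and O2 carries a formal negative charge. Its partner `CC(=O)OC[CH:6]=[C:4](C)C` has a carbon-carbon double bond, C4-C6. C4 bears two methyl groups. C6 bears one hydrogen and a methylene group, and that methylene is joined to the oxygen of an acetate ester. On the right stands one molecule, `CC(=O)OC[C@@H:6]1[O:2][N:9]=[C:3](Cl)[C:4]1(C)C`, a five-membered ring of one oxygen, one nitrogen and three carbons. Two bonds are new: C3-C4 forms between the nitrile oxide carbon and the alkene carbon with the two methyl groups, and O2-C6 forms between the nitrile oxide oxygen and the alkene carbon with the side chain. No atom leaves either molecule. C4-C6 drops to a single bond, and C3-N9 drops to a double bond. Neither formal charge remains on the product side. C6 is a stereocentre, drawn with one configuration.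

Only the level of the energy changes: the geometries are those of B3LYP-D3(BJ)/def2-SVP; the energies are electronic, in the gas phase; a reaction energy is the difference between the separate, relaxed molecules of the two sides. This step's reaction energy is -53.7 kcal/mol at B3LYP-D3(BJ)/def2-SVP and -61.2 kcal/mol at ωB97M-V/def2-TZVP; that is a shift of -7.5 kcal/mol. Over 1,539 counted steps of this class, the shift has a median of -7.2 kcal/mol, eight of ten from -9.6 kcal/mol to -5.8 kcal/mol; among those counted, this step lies inside that span. For a further step of this class, take 7.2 kcal/mol off the value at B3LYP-D3(BJ)/def2-SVP, and the result estimates its reaction energy at ωB97M-V/def2-TZVP, usually to within 2.4 kcal/mol (how far the span above reaches from its median); the margin is on the shift between the two levels alone, not on how accurate either level is. This step by the rule: -53.7 kcal/mol less 7.2 kcal/mol comes to -60.9 kcal/mol; the value computed at ωB97M-V/def2-TZVP is -61.2 kcal/mol; 0.3 kcal/mol apart, inside the margin.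

How often such an estimate holds was counted on some computed cases of the class; for further cases it may hold less often.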